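The question is how high the barrier of this step lies and how far its two breaking bonds have come at the transition state. The forecaster could see the structures and the bonds that change, and it could see no number of the calculation. The step as drawn is `COC(=O)[C@:2]12[C@H](C)[C@@H](C(F)(F)F)[C@H:8]([CH:1]=[CH:9]1)[O:5][C:4]2=O>>COC(=O)[C:2]1=[CH:9][CH:1]=[CH:8][C@H](C(F)(F)F)[C@H]1C.O=[C:4]=[O:5]`. The step drawn here, read from left to right, is a retro-Diels-Alder loss of carbon dioxide from the bicyclic adduct of a 2-pyrone and an alkene.

The reactant is a six-membered carbocycle held by a lactone bridge. Its ring runs through C2, a carbon with a methyl group, a carbon with a trifluoromethyl group, C8, C1 and C9. The ring double bond lies between C1 and C9, and each of these two atoms carries one hydrogen. The bridge runs from C2 through the carbonyl carbon C4 and the oxygen O5 to C8. C2 also bears the methyl ester group. Two bonds break, C2-C4 and C8-O5. The drawing shows no new bond between atoms that were unbonded. C4 leaves with both its oxygens as carbon dioxide, and the six ring carbons stay behind as a cyclohexadiene. In the drawn product C2-C9 and C1-C8 rise to double bonds and C9-C1 drops to a single bond. In the departing molecule O5-C4 rises to a double bond. The ester group stays on C2, at one end of the new diene, and the methyl and trifluoromethyl groups stay on their carbons.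

The forecaster reasoned that C8-O5 would be the weaker of the two breaking bonds, a polar carbon-oxygen single bond next to a carbonyl group. It expected C8 to hold positive character shared into the C1-C9 double bond. The forecaster judged that the ester group on C2 would assist the cleavage of C2-C4 by stabilising the developing unsaturation there. It expected both bonds to break in the same step and the carbon-oxygen bond to be stretched beyond the carbon-carbon bond at the transition state. The forecaster concluded that this transition state would sit midway along the path. The forecaster guessed one figure for each of the two lengths and one figure for the barrier.

The answer starts with the geometry, the part of the question that can be checked bond by bond. The optimised reactant has C2-C4 at 1.54 Å at the reactant end of the path and C8-O5 at 1.45 Å. The saddle point has C2-C4 at 1.90 Å at the transition state. The forecast of 2.15 Å for C2-C4 is 0.25 Å longer than the calculated value. For the carbon-oxygen bond the optimised structure has C8-O5 at 2.08 Å. The forecast of 2.30 Å for C8-O5 is 0.22 Å longer than the calculated value. In the calculation the transition state is s-cis, with the oxygen of the non-reacting carbonyl group on C2 on the same side of its bond to C2 as the forming double bond C2-C9.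

The electrons come next: the bond orders are of Wiberg's kind, in the IAO basis and the charges are IAO charges, at B3LYP-D3(BJ)/def2-SVP. The bridge oxygen carries a charge of -0.33 e on O5 at the reactant end of the path and a charge of -0.41 e on O5 at the transition state. The carbonyl carbon of the bridge has a charge of 0.52 e on C4 at the reactant end of the path and a charge of 0.54 e on C4 at the transition state. The ring atom bearing the ester group shows a charge of -0.09 e on C2 at the reactant end of the path and a charge of -0.10 e on C2 at the transition state. The bridgehead at the other end of the lactone shows a charge of 0.08 e on C8 at the reactant end of the path and a charge of 0.06 e on C8 at the transition state.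

How far have the bonds come? The bridge has C2-C4 with a bond order of 0.50 and C8-O5 with a bond order of 0.31. Around the ring the same structure has C2-C9 with a bond order of 1.26, C1-C8 with a bond order of 1.40 and C9-C1 with a bond order of 1.47. The departing fragment has O5-C4 with a bond order of 1.53. C2-C4 has covered 45% of the way to its product bond order, and C8-O5 has covered 66% of the way to its product bond order. At the transition state, C8-O5 is further along than C2-C4. The two breaking bonds have made 56% of their change in bond order on average at the transition state. The path runs in one stage. The blind forecast that the transition state would be central holds: the saddle point is central.

That leaves the energy of the step. Barriers are counted from the minimum at the reactant end of the path; unless something else is named they are given in electronic energy, in the gas phase, at ωB97X-D/def2-TZVP//B3LYP-D3(BJ)/def2-SVP. The overall balance of the step is a -15.0 kcal/mol reaction energy in electronic energy between the minima at the two ends of the path at ωB97X-D/def2-TZVP//B3LYP-D3(BJ)/def2-SVP in the gas phase. The climb to the saddle point comes out as a 37.4 kcal/mol barrier in electronic energy above the minimum at the reactant end of the path at ωB97X-D/def2-TZVP//B3LYP-D3(BJ)/def2-SVP in the gas phase. The blind forecast of 30.0 kcal/mol for the barrier in electronic energy above the minimum at the reactant end of the path at ωB97X-D/def2-TZVP//B3LYP-D3(BJ)/def2-SVP in the gas phase lies 7.4 kcal/mol under the calculated value.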